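`C[C:5](=O)[O:1]/[CH:4]=[CH:7]\[C:9](c1ccccn1)=[O:6]>>C[C:5](=O)[O:6]/[C:9](c1ccccn1)=[CH:7]\[CH:4]=[O:1]`

`C[C:5](=O)[O:1]/[CH:4]=[CH:7]\[C:9](c1ccco1)=[O:6]>>C[C:5](=O)[O:6]/[C:9](c1ccco1)=[CH:7]\[CH:4]=[O:1]`

Taken from left to right as drawn, the one reaction is a 1,5-shift of an acyl group between the two oxygens of an enol ester of a 1,3-dicarbonyl compound and so is the other.

One group is the single change between the two structures: the group on C9 is a 2-pyridyl ring in the 2-pyridyl member and a 2-furyl ring in the 2-furyl member. The one is a six-membered ring holding a nitrogen, the other a five-membered ring holding an oxygen. On the left-hand side of each reaction stands an enol ester with its acetyl group on O1, O1 on C4, and a ketone carbonyl, O6 on C9. On the right-hand side stands an enol ester again, now with the acetyl group on O6, O6 on C9, and an aldehyde carbonyl, O1 on C4. The new bond on the right-hand side is O6-C5; O1-C5 is lost. C4-O1 rises to a double bond, C9-C7 rises to a double bond, O6-C9 drops to a single bond, and C7-C4 drops to a single bond. The ring stands on C9 on both sides, so it sits on an atom whose bonds change, next to O6 and C7. O6-C5 and O1-C5 lie further off: the ring is bonded to neither C5 nor O1, and O6 stands between it and C5.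

Two reaction energies within 1.0 kcal/mol of each other are too close to call; otherwise the more negative one is named as the lower; in the solvent model no structure is relaxed again: reactants and products stand as optimised in the gas phase; the reaction energies compared are electronic ones, from the single level B3LYP-D3(BJ)/def2-SVP; both reaction energies are defined alike: the difference between the reactant and the product, each at its lowest located minimum, with the left-hand side subtracted.

The 2-pyridyl member's reaction energy in the gas phase amounts to 2.0 kcal/mol, the 2-furyl member's to 0.9 kcal/mol, so that the 2-furyl member lies 1.1 kcal/mol lower.

Taken in a conductor-like polarizable continuum model of acetonitrile, the reaction energy is 2.4 kcal/mol in the 2-pyridyl member's case and 1.8 kcal/mol in the 2-furyl member's; neither is named as the lower, since 0.6 kcal/mol is too close to call.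

The difference, the 2-furyl member's reaction energy less the 2-pyridyl member's, is itself a reaction energy: that of a formal exchange, the 2-furyl member's reaction run forwards and the 2-pyridyl member's run backwards.

From the gas phase to the conductor-like model of acetonitrile, +0.4 kcal/mol is the shift of the 2-pyridyl member's reaction energy and +0.9 kcal/mol that of the 2-furyl member's; that takes the difference from -1.1 kcal/mol to -0.6 kcal/mol: a change of 0.5 kcal/mol.

Within the class (292 counted pairs from 222 reactions), the median sizes are 0.2 kcal/mol for the shift of a reaction energy and 0.3 kcal/mol for the change of a difference; in eight pairs out of ten the change stays at 0.9 kcal/mol or less; for the 76 pairs that can be ranked in the gas phase, the ranking in the conductor-like model of acetonitrile is the same in 55, reversed in none and too close to call in 21; this pair was itself counted.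

If the pair is a new one of this class, the difference in the gas phase serves as the estimate in the conductor-like model of acetonitrile, to within 0.9 kcal/mol eight times out of ten; the lower member stays the lower in 55 of 76 pairs that can be ranked; single reaction energies are shifted no more than differences in this class: 0.2 kcal/mol against 0.3 kcal/mol in the median; whether the continuum model is right in itself, these counts do not say.

This pair's own difference changes by 0.5 kcal/mol between the two settings, within the rule's 0.9 kcal/mol; and a ranking is possible in the gas phase (the 2-furyl member lower) but not in the conductor-like model of acetonitrile.

How often such an estimate holds was counted on some computed cases of the class; for further cases it may hold less often.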